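In the reaction `C/[N+:8]([CH2-:2])=[CH:7]/C#N.C[C:9](C=O)=[CH2:6]>>C[N:8]1[CH2:2][C@:9](C)(C=O)[CH2:6][C@H:7]1C#N` a cyano group sits on a reacting carbon of one molecule, and a methyl group and a formyl group sit on a reacting carbon of the other. As drawn, from left to right, this step is a 1,3-dipolar cycloaddition of an azomethine ylide to an alkene.

The ylide `C/[N+:8]([CH2-:2])=[CH:7]/C#N` has three reacting atoms bonded in sequence. The methylene carbon C2 bears two hydrogens and a formal negative charge. The central nitrogen N8 bears a methyl group and a formal positive charge. C7 bears one hydrogen and the cyano group. N8 is drawn with a double bond to C7 and a single bond to C2. The alkene `C[C:9](C=O)=[CH2:6]` has two reacting atoms: the terminal methylene carbon C6, which bears two hydrogens, and C9, which bears the methyl group and the formyl group and has no hydrogen. The carbon-oxygen double bond of the formyl group is drawn alike on both sides of the arrow, and so is the cyano group.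

Two bonds form, each joining an end of the ylide to an end of the alkene. C7-C6 forms between the carbon that bears the cyano group and the methylene carbon of the alkene. C2-C9 forms between the methylene carbon of the ylide and the carbon that bears the methyl and formyl groups. C6-C9 drops to a single bond, and so does C7-N8. The product `C[N:8]1[CH2:2][C@:9](C)(C=O)[CH2:6][C@H:7]1C#N` contains a new five-membered ring with nitrogen as its one heteroatom. Its nitrogen is a neutral tertiary amine nitrogen that keeps the methyl group, C9 now bears four carbon neighbours, and C7 bears the cyano group, one hydrogen, N8 and C6; C9 and C7 are both stereocentres.

Gas phase, electronic energies, barriers from the complex of the two partners; the geometries come from B3LYP-D3(BJ)/def2-SVP. The two molecules first bind to a complex that lies 8.6 kcal/mol below them at B3LYP-D3(BJ)/def2-SVP; the saddle point lies above that complex and 4.9 kcal/mol below the separated molecules: hence the barriers here count from the complex. Keep basis-set superposition in mind: with a double-zeta basis, partners that sit close use each other's basis functions, so the complex and the saddle point both come out a few kcal/mol too low relative to the separated molecules. Between B3LYP-D3(BJ)/def2-SVP and B3LYP-D3(BJ)/def2-TZVP this step's barrier moves by +1.4 kcal/mol: from 3.7 kcal/mol to 5.1 kcal/mol. Its class, 308 steps computed alike, has a median of +1.4 kcal/mol for that change, with eight of ten from +0.8 kcal/mol to +1.9 kcal/mol: this step lies inside that span. In eight of ten or more of these steps the class's median, added to the barrier at B3LYP-D3(BJ)/def2-SVP, gave the barrier at B3LYP-D3(BJ)/def2-TZVP to within 0.6 kcal/mol: on a next step of the class computed alike allow for that much. For this step too the sum came within the allowance: 5.1 kcal/mol, 0.0 kcal/mol from its barrier at B3LYP-D3(BJ)/def2-TZVP; with nothing added the two barriers lie 1.4 kcal/mol apart; this step is itself among the 308 steps counted.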